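The bonds to be made and broken stand in the labels of the reaction `F/[CH:5]=[CH:9]/[CH:8]=[CH2:7].CC(=O)/[CH:6]=[CH:3]/Cl>>CC(=O)[C@H:6]1[C@H:5](F)[CH:9]=[CH:8][CH2:7][C@@H:3]1Cl`. As drawn, from left to right, this step is a Diels-Alder reaction. Two bonds have to be made, C7-C3 and C5-C6, and no bond has to be broken outright. The diene `[CH2:7]=[CH:8]/[CH:9]=[CH:5]/F` is a chain of four carbons, C5, C9, C8 and C7, with one double bond between C5 and C9, a second between C8 and C7, and a single bond between C9 and C8. Its two ends are reacting atoms: C5 carries fluorine and one hydrogen, and C7 is a methylene end with two hydrogens. The inner atoms C9 and C8 carry one hydrogen each. The second molecule, `CC(=O)/[CH:6]=[CH:3]/Cl`, has one carbon-carbon double bond, between C6 and C3. C6 carries an acetyl group and one hydrogen, and C3 carries chlorine and one hydrogen. As drawn, the acetyl group and the chlorine stand trans across that double bond. The new bonds pair the methylene end C7 with the chlorine-bearing C3, and the fluorine-bearing C5 with the acetyl-bearing C6. C7-C8, C9-C5 and C3-C6 each drop to a single bond, and C8-C9 rises to a double bond. At the transition state the reacting atoms form a ring of six atoms, the approach is exo and the diene is s-cis. The product is a six-membered carbocycle whose one ring double bond is C8-C9; C5 now bears fluorine, C6 the acetyl group and C3 chlorine, and these three neighbouring ring carbons are drawn as stereocentres. Geometries from B3LYP-D3(BJ)/def2-SVP; on them electronic energies in the gas phase, barriers from the separated molecules. The barrier of this step: 20.2 kcal/mol at B3LYP/def2-SVP; 9.6 kcal/mol at B3LYP-D3(BJ)/def2-SVP; the move, -10.6 kcal/mol. Its class, 3,831 steps computed alike, has a median of -10.5 kcal/mol for that change, with eight of ten from -12.3 kcal/mol to -9.0 kcal/mol: this step lies inside that span. In eight of ten or more of these steps the class's median, added to the barrier at B3LYP/def2-SVP, gave the barrier at B3LYP-D3(BJ)/def2-SVP to within 1.8 kcal/mol: on a next step of the class computed alike allow for that much. Tried on this step: 9.7 kcal/mol expected, 9.6 kcal/mol found at B3LYP-D3(BJ)/def2-SVP: off by 0.1 kcal/mol, inside the allowance.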